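The step in front of me: `C[C:6](=[CH2:9])/[C:3](F)=[CH:5]\[CH3:7]>>C/[C:6]([CH3:9])=[C:3](\F)[CH:5]=[CH2:7]`. The forecaster pictured a hydrogen leaving a methyl carbon for the far end of a diene. I read the drawing atom by atom before going on. C7 is the methyl carbon on C5. C5 is double-bonded to C3, and C3 carries the fluorine. C3 is joined to C6, which carries a methyl group and the methylene end C9. H7 sits on C7 in the reactant and on C9 in the product. So H7-C9 forms and H7-C7 breaks. C5-C3 drops to a single bond and C7-C5 rises to a double bond. C3-C6 rises to a double bond and C6-C9 drops to a single bond. The step drawn here, read from left to right, is a [1,5]-sigmatropic hydrogen shift.

That settles the bookkeeping. Now I take the forecast step by step. The forecaster reasoned that the gain in substitution on one double bond would offset the loss on the other. It reasoned that C7 and C9 were both simple carbons, and that the fluorine on C3 would mainly polarize the delocalized fragment. It expected neither carbon-hydrogen bond to run much ahead of the other, so the transition state should be central. It expected H7-C7 to be a little shorter than H7-C9 at that point, because the product side should be marginally favoured. The forecaster argued that the barrier would come from bending the chain into a cyclic array and from partly breaking a strong carbon-hydrogen bond. It expected little help from the alkyl and fluorine substituents.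

Now the calculation. I check the saddle point before anything else. The optimised structure has a single imaginary frequency of 1597i cm-1. Good, I can move to the energy. The level is ωB97M-V/def2-TZVP//B3LYP-D3(BJ)/def2-SVP in the gas phase, the energies are given in electronic energy and a barrier is counted from the reactant at its lowest located minimum, unless something else is named. The calculation gives a barrier that comes to 38.3 kcal/mol above the reactant at its lowest located minimum, in electronic energy at ωB97M-V/def2-TZVP//B3LYP-D3(BJ)/def2-SVP in the gas phase. The blind forecast of 36.0 kcal/mol for the barrier in electronic energy above the reactant at its lowest located minimum at ωB97M-V/def2-TZVP//B3LYP-D3(BJ)/def2-SVP in the gas phase lies 2.3 kcal/mol under the calculated value. For the overall step I note a -2.2 kcal/mol reaction energy between the reactant and the product, each at its lowest located minimum, in electronic energy at ωB97M-V/def2-TZVP//B3LYP-D3(BJ)/def2-SVP in the gas phase.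

Distances next. I begin from the reactant, with an H7-C7 distance of 1.10 Å at the reactant end of the path. The computed structure has an H7-C7 distance of 1.43 Å at the transition state. The forecast of 1.42 Å for H7-C7 is 0.01 Å shorter than the calculated value and counts as a hit. On the receiving side the optimised geometry shows an H7-C9 distance of 1.43 Å. The forecast of 1.45 Å for H7-C9 is 0.02 Å longer than the calculated value and counts as a hit. The product end of the path has an H7-C9 distance of 1.10 Å at the product end of the path.

I need a scale for the bonds themselves: the bond orders are of Wiberg's kind, in the IAO basis and the charges are IAO charges, at B3LYP-D3(BJ)/def2-SVP. The transition state has an H7-C7 bond order of 0.46 at the transition state and an H7-C9 bond order of 0.47. Along the carbon chain I read a C7-C5 bond order of 1.38 and a C5-C3 bond order of 1.43. Beside them stand a C3-C6 bond order of 1.37 and a C6-C9 bond order of 1.36.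

Charges, each atom beside itself. I find H7 with a charge of 0.14 e at the reactant end of the path and H7 with a charge of 0.14 e at the transition state. The departure carbon shows C7 with a charge of -0.38 e at the reactant end of the path and C7 with a charge of -0.35 e at the transition state. The receiving carbon shows C9 with a charge of -0.29 e at the reactant end of the path and C9 with a charge of -0.35 e at the transition state.

One question remains: how far has each bond come? H7-C7 stands at 52% of its change in bond order, and H7-C9 stands at 49% of its change in bond order. On average the two forming and breaking bonds stand at 50% of their change in bond order. The two bonds also give a synchronicity of 0.97 at the transition state. Along the path the bonds change in one stage. The blind forecast that the transition state would be central holds: the saddle point is central.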